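`Cl[C:6]1=[CH:8][C@H:3]2CC[C@@H:1]1[C:9]2=[O:2]`

A: No new bond is made between atoms that were apart; two bonds break, C3-C9 and C1-C9. The reactant is `Cl[C:6]1=[CH:8][C@H:3]2CC[C@@H:1]1[C:9]2=[O:2]`. C9 carries O2 and is joined to C1 and to C3.

B: What does the skeleton look like around those two bonds?

A: C1 and C3 are the bridgeheads, linked by three bridges: C9 alone, the pair C6 and C8, and two methylene groups. The reactant holds a six-membered ring spanned by a one-atom carbonyl bridge, and that bridge closes two five-membered rings.

B: Are C1 and C3 equivalent?

A: As drawn, they are different. C1 stands next to C6, which carries the chlorine. C3 stands next to C8, which carries a hydrogen.

B: And what leaves, and what stays behind?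

A: The bridge leaves as carbon monoxide, `[C-]#[O+]`. The second product, `ClC1=CCCC=C1`, is a six-membered ring with two double bonds and a chlorine.

B: Then the remaining bonds have to rearrange. Which ones?

A: C3-C8 rises to a double bond. C6-C1 rises to a double bond. C8-C6 drops to a single bond. C9-O2 is drawn double in the reactant and triple in the product. The chlorine stays on C6.

B: That leaves the open questions. Where on the path does the transition state lie? How high is it? Do C3-C9 and C1-C9 change together, or one after the other?

A: Let us walk along the path from the reactant end. For the energies, what follows is electronic energy at B3LYP-D3(BJ)/def2-SVP in the gas phase wherever nothing else is named, with each barrier counted from the minimum at the reactant end of the path. For the bonds, the bond orders are of Wiberg's kind, in the IAO basis.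

B: Take the start of the stretch. Where do the atoms of the bridge stand there?

A: In the calculation, 2% into the stretch of the path in which the bonds change, the electronic energy at B3LYP-D3(BJ)/def2-SVP in the gas phase stands at 7.7 kcal/mol above the minimum at the reactant end of the path; C3-C9 is 1.64 Å long (bond order 0.86), C1-C9 is 1.62 Å long (0.85).

B: Now look for the saddle point. Where does it come?

A: On this path, the transition state comes at 48% of the stretch of the path in which the bonds change, and judged by how far the bond changes have come, the transition state is central.

B: How high is that saddle point?

A: The climb comes out as a 33.4 kcal/mol barrier in electronic energy above the minimum at the reactant end of the path at B3LYP-D3(BJ)/def2-SVP in the gas phase. Beside it stands a 36.8 kcal/mol barrier in electronic energy above the minimum at the reactant end of the path at ωB97M-V/def2-TZVP//B3LYP-D3(BJ)/def2-SVP in the gas phase.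

B: Now the two bridge bonds, with their different neighbours. Does one of them go first?

A: The computed path gives a plain answer: along the path C3-C9 and C1-C9 change together. For each of the two, C3-C9 reaches half of its change at 44% of the stretch of the path in which the bonds change, and C1-C9 reaches half of its change at 45% of that stretch.

B: Finally, the product end of the stretch. What remains between C9 and the two bridgeheads there?

A: The optimised path ends this stretch as follows in the molecule: 100% into the stretch of the path in which the bonds change, the electronic energy at B3LYP-D3(BJ)/def2-SVP in the gas phase stands at 16.9 kcal/mol above the minimum at the reactant end of the path; C3-C9 is 2.65 Å long (bond order 0.05), C1-C9 is 2.64 Å long (0.05).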